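`N#CCC[CH2:7][C:1](=O)[CH:8]=[N+:5]=[N-:3]>>N#CCC[CH2:7][CH:8]=[C:1]=O.[N:5]#[N:3]`

`O=[C:1]([CH:8]=[N+:5]=[N-:3])[CH2:7]CC1CCC1>>[N:3]#[N:5].O=[C:1]=[CH:8][CH2:7]CC1CCC1`

One class holds both reactions shown: taken from left to right as drawn, either one is a Wolff rearrangement.

The two structures differ at one place: the cyanomethyl member carries a cyanomethyl group where the cyclobutyl member carries a cyclobutyl ring. On the left-hand side of each reaction stands a single molecule, in which the carbonyl carbon C1 is bonded to the methylene carbon C7 and to C8, and C8 bears one hydrogen and the diazo unit, with a positive formal charge on N5 and a negative one on N3. On the right-hand side stand two molecules: a ketene, with C7 on C8, and dinitrogen, made up of N5 and N3. In both members the right-hand side has the new bond C7-C8, while C7-C1 and C8-N5 are gone. C1-C8 rises to a double bond, N5-N3 is drawn double on the left-hand side and triple on the right-hand side, and the two formal charges are gone. The changed group is joined to a methylene carbon that is bonded to C7, in the cyanomethyl member through the group's own methylene carbon and in the cyclobutyl member through a ring carbon. On both sides of each reaction that one methylene carbon stands between the group and C7, and the group sits on no atom whose bonds change and next to none.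

Lower means further towards the negative; at 1.0 kcal/mol or less apart, two reaction energies are too close to call; the reaction energies compared are electronic ones, from the single level B3LYP-D3(BJ)/def2-SVP; right-hand side less left-hand side, taken between the separate, relaxed molecules of the two sides: that is either member's reaction energy; the structures of reactants and products were optimised once, in the gas phase, and both media use them. For the reaction energy in the gas phase the calculation returns -19.6 kcal/mol for the cyanomethyl member and -21.4 kcal/mol for the cyclobutyl member, so that the cyclobutyl member lies 1.8 kcal/mol lower. Taken in a conductor-like polarizable continuum model of acetonitrile, the reaction energy is -18.1 kcal/mol in the cyanomethyl member's case and -18.5 kcal/mol in the cyclobutyl member's; neither is named as the lower, since 0.4 kcal/mol is too close to call. Subtracting the cyanomethyl member's reaction energy from the cyclobutyl member's gives the energy of a formal exchange: the cyclobutyl member's reaction forwards, the cyanomethyl member's backwards. From the gas phase to the conductor-like model of acetonitrile, +1.5 kcal/mol is the shift of the cyanomethyl member's reaction energy and +2.9 kcal/mol that of the cyclobutyl member's; the difference was -1.8 kcal/mol and becomes -0.4 kcal/mol: a change of 1.4 kcal/mol. For 135 pairs from 108 reactions of the class, by size, reaction energies shift by 2.5 kcal/mol in the median and differences change by 0.6 kcal/mol; eight in ten differences change by no more than 1.0 kcal/mol; a lower member can be named in the gas phase in 63 pairs: in the conductor-like model of acetonitrile the same member is lower in 50, the other in none, and the call is too close in 13; this pair was itself counted. Looking ahead to the next pair of this class, the difference in the conductor-like model of acetonitrile can be put equal to the one in the gas phase, a rule that is off by 1.0 kcal/mol or less eight times out of ten; in 50 of the 63 ranked pairs the lower member stays the same; one reaction energy alone shifts by 2.5 kcal/mol in the median, at least double the 0.6 kcal/mol of a difference; agreement between the two settings is counted; the accuracy of the continuum model is a separate matter. Held against that rule, this pair's difference changes by 1.4 kcal/mol, outside the rule's 1.0 kcal/mol; in the gas phase the lower reaction energy belongs to the cyclobutyl member; in the conductor-like model of acetonitrile the call is too close.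

How often such an estimate holds was counted on some computed cases of the class; for further cases it may hold less often.

B3LYP-D3(BJ)/def2-SVP puts the gas-phase reaction energies too high: on the same geometries ωB97M-V/def2-TZVP gives -30.6 kcal/mol for the cyanomethyl member and -32.3 kcal/mol for the cyclobutyl member.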